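In `C[N:4]1[CH2:3][CH:2]=[C:7](C(=O)C(F)(F)F)[CH2:5]1>>C[n:4]1[cH:3][cH:2][c:7](C(=O)C(F)(F)F)[cH:5]1.[H][H]`, the one bond to be made is H3-H5, and the two to be broken are H3-C3 and C5-H5. The step drawn here, read from left to right, is a loss of dihydrogen from a five-membered ring (a 1,4-elimination across the ring). The reactant is a neutral molecule built on a five-membered ring of one nitrogen and four carbons, running N4, C3, C2, C7, C5 and closing through the bond from C5 back to N4. N4 carries a methyl group and stands in the ring between C3 and C5. Both of these carbons are methylene carbons: C3 bears H3 and one other hydrogen, and C5 bears H5 and one other hydrogen. The two hydrogens that leave therefore sit on the two ring neighbours of N4, and the other way round the ring, C3 and C5 are linked through C2 and C7. The one double bond drawn in the ring is C2-C7. C2 bears one hydrogen. C7 bears none and carries the trifluoroacetyl group instead, whose carbonyl carbon is bonded directly to C7 and also bears the trifluoromethyl group. None of the bonds of that group stands among those that change. With H3 and H5 gone, C3-C2 rises to a double bond, C7-C5 rises to a double bond, and C2-C7 drops to a single bond. The new ring is a pyrrole, with the methyl group on N4 and the trifluoroacetyl group on C7, and C3 and C5 each now bear one hydrogen. The second product is dihydrogen, H3-H5. Electronic energies in the gas phase, barriers from the reactant at its lowest located minimum; both levels on geometries from B3LYP-D3(BJ)/def2-SVP. This step's barrier reads 44.5 kcal/mol at B3LYP-D3(BJ)/def2-SVP and 47.0 kcal/mol at ωB97M-V/def2-TZVP, a move by +2.5 kcal/mol. The class's own record, 149 steps computed alike: a median move of +2.8 kcal/mol, eight of ten from +2.2 kcal/mol to +3.6 kcal/mol: this step lies inside that span. The barrier at B3LYP-D3(BJ)/def2-SVP with the class's median added came within 0.8 kcal/mol of the barrier at ωB97M-V/def2-TZVP in eight of ten or more of these steps: allow for as much on a next step of the class. On this step itself 44.5 kcal/mol with the median added gives 47.3 kcal/mol, 0.3 kcal/mol from the 47.0 kcal/mol at ωB97M-V/def2-TZVP: within that allowance.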